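A: How high is the barrier for this motion?

B: Begin with the drawing: `[c:5]12[c:6]([n:4]n(c(=O)c1ccc[cH:7]2)CCCN1CCC(c2cc(ccc2)NC(C)=O)CC1)-[c:8]1[c:2]([F:1])c(c(F)c(F)[c:9]1[F:3])F`. The core is a phthalazinone, a six-membered ring holding two adjacent nitrogens and a carbonyl, fused to a benzene ring at C5. The ring nitrogen beside the carbonyl carries a propyl chain that ends at a piperidine nitrogen. The opposite carbon of the piperidine carries a phenyl ring with an acetamide group at its meta position. C6 carries a pentafluorophenyl ring through C8. The source of the geometries and energies is OrbMol v2, which is a neural network potential.

A: Which part of all this moves?

B: The step is a turn around the bond linking two aromatic rings, through the flat form. The bond in question is C8-C6, which joins the pentafluorophenyl ring to the phthalazinone.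

A: What sits on either side of that bond?

B: Next to the axis, C9 bears a fluorine, C2 bears a fluorine, N4 is bare and C5 belongs to a fused ring. H7 sits on the benzene carbon bonded to C5.

A: What has to get past what?

B: Going through the plane brings C2 past N4 and C9 past C5.

A: Does the opposite sense of turn need its own path?

B: One ring is symmetric about the axis in the drawing, so a turn in the opposite sense brings equivalent atoms together; it was not computed.

A: What shape does the molecule take along the way?

B: At the transition state the twist about C8-C6 comes to 16°; it is about 60° at the start and about 60° at the end. The torsion C2-C8-C6-C5 measures 162° at the transition state. At the transition state the angle C2-C8-C6 comes to 119°; it is 122° at the start and 121° at the end. C8-C6 moves from 1.49 Å through 1.52 Å at the transition state to 1.49 Å.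

A: How near do the two edges come?

B: On the edge where C2 faces N4, the closest contact at the transition state is F1···N4 at 2.45 Å. Where C9 passes C5, the nearest approach is F3···H7 at 1.91 Å.

A: What did the source of these numbers learn from?

B: The potential imitates ωB97M-V/def2-TZVPD.

A: Then how high does the barrier lie?

B: The zero is the first minimum, with gas-phase electronic energy, if nothing else is said. The forward step carries a 19.8 kcal/mol barrier in electronic energy. The path was followed from a single initial conformer.

A: Where does the step end?

B: The end lies 3.7 kcal/mol above the start in electronic energy. That leaves 16.1 kcal/mol in electronic energy for the reverse step.

A: And in free energy?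

B: The step carries a barrier of 20.5 kcal/mol in free energy at 298 K, low modes treated after Grimme. The free energy of the step at 298 K comes to 2.9 kcal/mol.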